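`C[C:8](=[NH:4])[O:2][CH2:7]/[CH:3]=[CH:5]/c1ccoc1`

Student: How high is the barrier of this step, and how far does the number differ from one level of theory to another?

Tutor: Begin with the ring of six atoms that the reacting atoms form at the saddle point, a chair: N4, C8, O2, C7, C3 and C5. The step as drawn is `C[C:8](=[NH:4])[O:2][CH2:7]/[CH:3]=[CH:5]/c1ccoc1>>C[C:8]([NH:4][C@@H:5](c1ccoc1)[CH:3]=[CH2:7])=[O:2]`. Read the left side atom by atom. O2 is bonded to C8 and C7, C8 carries a methyl group and a double bond to N4, and C3 and C5 share a double bond, with the five-membered ring on C5. Now compare the right side. N4-C5 forms and O2-C7 breaks. C8-O2 rises to a double bond, and C7-C3 rises to a double bond. N4-C8 drops to a single bond, and C3-C5 drops to a single bond.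

As drawn, from left to right, this step is a [3,3]-sigmatropic rearrangement of an allylic imidate to an amide (the Overman type).

The saddle point and the minima on both sides were optimised at B3LYP-D3(BJ)/def2-SVP, and every other level is a single point on those geometries. Two questions are open. How high is the barrier at each level? And how far does each number stand from the figure at the geometry's own level?

Unless something else is named, an energy here is an electronic energy at B3LYP-D3(BJ)/def2-SVP in the gas phase and a barrier is counted from the reactant at its lowest located minimum. The geometry's own level gives a barrier of 38.1 kcal/mol in electronic energy above the reactant at its lowest located minimum at B3LYP-D3(BJ)/def2-SVP in the gas phase. Another basis set comes next, with a barrier of 36.7 kcal/mol in electronic energy above the reactant at its lowest located minimum at B3LYP-D3(BJ)/6-31G(d)//B3LYP-D3(BJ)/def2-SVP in the gas phase. Three other functionals remain, all with one basis set. The calculation yields a barrier of 45.7 kcal/mol in electronic energy above the reactant at its lowest located minimum at M06-2X/def2-TZVP//B3LYP-D3(BJ)/def2-SVP in the gas phase. Then comes a barrier of 42.8 kcal/mol in electronic energy above the reactant at its lowest located minimum at ωB97M-V/def2-TZVP//B3LYP-D3(BJ)/def2-SVP in the gas phase. The third of them brings a barrier of 43.1 kcal/mol in electronic energy above the reactant at its lowest located minimum at ωB97X-D/def2-TZVP//B3LYP-D3(BJ)/def2-SVP in the gas phase.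

Now the reaction energies, in the same order of levels. We start from a reaction energy that comes to -14.2 kcal/mol in electronic energy between the reactant and the product, each at its lowest located minimum at B3LYP-D3(BJ)/def2-SVP in the gas phase. Next stands a reaction energy that comes to -12.6 kcal/mol in electronic energy between the reactant and the product, each at its lowest located minimum at B3LYP-D3(BJ)/6-31G(d)//B3LYP-D3(BJ)/def2-SVP in the gas phase. The three other functionals begin with a reaction energy that comes to -11.3 kcal/mol in electronic energy between the reactant and the product, each at its lowest located minimum at M06-2X/def2-TZVP//B3LYP-D3(BJ)/def2-SVP in the gas phase. Then comes a reaction energy that comes to -13.4 kcal/mol in electronic energy between the reactant and the product, each at its lowest located minimum at ωB97M-V/def2-TZVP//B3LYP-D3(BJ)/def2-SVP in the gas phase. The list closes with a reaction energy that comes to -14.1 kcal/mol in electronic energy between the reactant and the product, each at its lowest located minimum at ωB97X-D/def2-TZVP//B3LYP-D3(BJ)/def2-SVP in the gas phase.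

That leaves your second question, the distance of each barrier from the figure at the geometry's own level. Set against B3LYP-D3(BJ)/def2-SVP, B3LYP-D3(BJ)/6-31G(d)//B3LYP-D3(BJ)/def2-SVP lowers the barrier, counted from the reactant at its lowest located minimum, by 1.4 kcal/mol; both barriers are in electronic energy in the gas phase. Among the three other functionals, set against B3LYP-D3(BJ)/def2-SVP, M06-2X/def2-TZVP//B3LYP-D3(BJ)/def2-SVP raises the barrier, counted from the reactant at its lowest located minimum, by 7.6 kcal/mol; both barriers are in electronic energy in the gas phase. Next, set against B3LYP-D3(BJ)/def2-SVP, ωB97M-V/def2-TZVP//B3LYP-D3(BJ)/def2-SVP raises the barrier, counted from the reactant at its lowest located minimum, by 4.7 kcal/mol; both barriers are in electronic energy in the gas phase. Finally, set against B3LYP-D3(BJ)/def2-SVP, ωB97X-D/def2-TZVP//B3LYP-D3(BJ)/def2-SVP raises the barrier, counted from the reactant at its lowest located minimum, by 5.0 kcal/mol; both barriers are in electronic energy in the gas phase.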